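`[CH3:1][OH:3].CCOC(C)(C)[CH:4]=[O:7]`

Let us begin with what sits around the reacting atoms. C1 carries three hydrogens, H1 among them, and the hydroxyl oxygen O3, whose hydrogen is H3. C4 is an aldehyde carbon, double-bonded to O7, and its neighbour is a carbon bearing two methyl groups and an ethoxy group. We write the step on the board: `[CH3:1][OH:3].CCOC(C)(C)[CH:4]=[O:7]>>[CH2:1]=[O:3].CCOC(C)(C)[CH2:4][OH:7]`. The step drawn here, read from left to right, is an uncatalysed transfer of two hydrogens from an alcohol to a carbonyl group. Reading the drawing, H1-C1 and O3-H3 break, while H1-C4 and H3-O7 form. C1-O3 gains double-bond character and C4-O7 drops to a single bond.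

What should we make of this from the structures alone? The forecaster reasoned that C4 would have to bear considerable charge separation in accepting H1. It reasoned that the cyclic arrangement would force both moving hydrogens into partly bonded positions at once. The forecaster thought that methanol should be a poor source of H1 because its carbon would offer no stabilising substituent. The forecaster concluded that the step should be a difficult one. For the energy balance, the forecaster argued that formaldehyde would be the least stabilised carbonyl, with no alkyl group to donate into its double bond. The product alcohol was thought to be comparable in stability to methanol. The forecaster expected that giving up the substituted aldehyde for formaldehyde should cost energy, so the step should be uphill.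

Before any energy goes on the board, we fix the convention: energies are given in electronic energy at ωB97M-V/def2-TZVP//B3LYP-D3(BJ)/def2-SVP in the gas phase, unless something else is named, and a barrier is counted from the separated molecules. For the climb, the calculation gives a barrier of 28.8 kcal/mol in electronic energy above the separated molecules at ωB97M-V/def2-TZVP//B3LYP-D3(BJ)/def2-SVP in the gas phase. The blind forecast of 40.0 kcal/mol for the barrier in electronic energy above the separated molecules at ωB97M-V/def2-TZVP//B3LYP-D3(BJ)/def2-SVP in the gas phase was 11.2 kcal/mol too high.

Now we go across the levels. With the saddle point and the minima on both sides kept as optimised at B3LYP-D3(BJ)/def2-SVP, the barrier in electronic energy above the separated molecules in the gas phase comes to 19.5 kcal/mol at B3LYP-D3(BJ)/def2-SVP, 27.9 kcal/mol at M06-2X/6-311+G(d,p), 28.0 kcal/mol at ωB97X-D/6-311+G(d,p), 23.0 kcal/mol at ωB97X-D/def2-SVP and 28.8 kcal/mol at ωB97M-V/def2-TZVP. We write three shifts beside those entries. In electronic energy in the gas phase, the change from B3LYP-D3(BJ)/def2-SVP to M06-2X/6-311+G(d,p)//B3LYP-D3(BJ)/def2-SVP raises the barrier, counted from the separated molecules, by 8.4 kcal/mol. Next on the board, in electronic energy in the gas phase, the change from B3LYP-D3(BJ)/def2-SVP to ωB97X-D/6-311+G(d,p)//B3LYP-D3(BJ)/def2-SVP raises the barrier, counted from the separated molecules, by 8.5 kcal/mol. And for the remaining entry, in electronic energy in the gas phase, the change from B3LYP-D3(BJ)/def2-SVP to ωB97X-D/def2-SVP//B3LYP-D3(BJ)/def2-SVP raises the barrier, counted from the separated molecules, by 3.5 kcal/mol.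

Last in this column come the continuum media. Going from the gas phase to a conductor-like polarizable continuum model of toluene at B3LYP-D3(BJ)/def2-SVP, in electronic energy, raises the barrier, counted from the separated molecules, by 1.5 kcal/mol. On the following line, going from the gas phase to a conductor-like polarizable continuum model of acetonitrile at B3LYP-D3(BJ)/def2-SVP, in electronic energy, raises the barrier, counted from the separated molecules, by 2.5 kcal/mol. And on the third line, going from the gas phase to the SMD (solvation model based on density) continuum model of acetonitrile at B3LYP-D3(BJ)/def2-SVP, in electronic energy, raises the barrier, counted from the separated molecules, by 1.8 kcal/mol.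

Where does the step lead? The path ends with a reaction energy in electronic energy between the minima at the two ends of the path at ωB97M-V/def2-TZVP//B3LYP-D3(BJ)/def2-SVP in the gas phase that comes to 3.9 kcal/mol. The geometry's own level has a reaction energy in electronic energy between the minima at the two ends of the path at B3LYP-D3(BJ)/def2-SVP in the gas phase that comes to 5.1 kcal/mol. The calculation also gives a reaction energy in electronic energy between the separate, relaxed molecules of the two sides at ωB97M-V/def2-TZVP//B3LYP-D3(BJ)/def2-SVP in the gas phase that comes to 2.6 kcal/mol. The blind forecast of 7.0 kcal/mol for the reaction energy in electronic energy between the separate, relaxed molecules of the two sides at ωB97M-V/def2-TZVP//B3LYP-D3(BJ)/def2-SVP in the gas phase was 4.4 kcal/mol too high.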